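On seeing `NC(N)[NH:8][C:5](=O)[CH3:6]`, the forecaster thought of a four-centre loss of methane from an amide. As drawn, H8 sits on N8 in the reactant and on C6 in the product `[CH4:6]`, while the other product is `NC(N)[N:8]=[C:5]=O`. C6-H8 forms. N8-H8 breaks and C6-C5 breaks. The reacting atoms N8, H8, C6 and C5 close a ring of four atoms at the transition state.

The forecaster reasoned that a ring this small would be costly to reach. It reasoned that the methyl carbon has no lone pair to receive the hydrogen, so that the carbon would have to accept H8 on the side from which it leaves C5. On this argument the forecaster expected a very high barrier. The forecaster judged that the diaminomethyl group on N8 lies outside the ring, and it expected that group to shift the barrier only slightly.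

For the geometry, the forecaster argued that C6-C5 would have to be largely broken before the methyl group could turn toward H8. It therefore expected a strongly stretched carbon-carbon distance. The hydrogen was pictured by the forecaster as in flight between N8 and C6, and the C6-H8 distance was expected to lie well above its value in methane. Weighing a heavily stretched carbon-carbon bond against a partly transferred hydrogen, the forecaster concluded that the transition state would be central.

The RGD1 data set gives the saddle point and the energies: electronic energies at B3LYP-D3/TZVP in the gas phase, each side as the set optimised it, each molecule on its own. Ours, on the set's geometries, are the bond orders (Wiberg, IAO basis) and the IAO charges, at B3LYP-D3(BJ)/def2-SVP. The set assigned the saddle point to this reaction with a trained classifier, and it reports no path followed from it at a DFT level.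

The geometry of the four-membered ring comes first. For the new bond to hydrogen, the optimised saddle point has a C6-H8 distance of 1.37 Å at the transition state. The forecast of 1.50 Å for C6-H8 is 0.13 Å longer than the calculated value and counts as a hit. The bond that H8 gives up appears with an N8-H8 distance of 1.33 Å. Between the methyl carbon and the carbonyl carbon the calculation finds a C6-C5 distance of 1.97 Å. On that separation, the forecast of 2.15 Å for C6-C5 is 0.18 Å longer than the calculated value.

The bond orders describe the same picture in another measure. The analysis assigns C6-H8 with a bond order of 0.35, N8-H8 with a bond order of 0.37 and C6-C5 with a bond order of 0.43. The bond that becomes part of the isocyanate unit appears as N8-C5 with a bond order of 1.52. Expressed as shares of each bond's change: C6-H8 stands at 36% of its change in bond order, N8-H8 stands at 59% of its change in bond order, and C6-C5 stands at 56% of its change in bond order. N8-H8 and C6-C5 are about equally far along at the transition state. The three forming and breaking bonds have made 50% of their change in bond order on average at the transition state, and the analysis reports a synchronicity of 0.86 at the transition state. As to where the saddle point lies between the two sides, the blind forecast that the transition state would be central holds: the saddle point is central.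

The energies remain. The balance between the two sides is a 15.3 kcal/mol reaction energy. For the back reaction the data set implies a reverse barrier above the separate products that comes to 70.9 kcal/mol. In the forward direction the calculation gives a barrier above the reactant that comes to 86.3 kcal/mol. The blind forecast of 83.0 kcal/mol for the barrier lies 3.3 kcal/mol under the calculated value.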